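Let us start with what the board gives us. The diazo partner `CC(=O)[C:1](C)=[N+:9]=[N-:6]` carries two groups on C1, a methyl and an acetyl, and its terminal nitrogen is N6. The alkyne `CC(C)[C:4]#[C:3]C` has a methyl group on C3 and an isopropyl group on C4. In the second member we keep the same diazo partner and swap that one group: the alkyne `COC(=O)C[C:4]#[C:3]C` has a (methoxycarbonyl)methyl group on C4, with a methylene between the triple bond and the ester. The reaction as drawn is `CC(=O)[C:1](C)=[N+:9]=[N-:6].CC(C)[C:4]#[C:3]C>>CC(=O)[C@@:1]1(C)[N:9]=[N:6][C:4](C(C)C)=[C:3]1C`. C1-C3 forms and N6-C4 forms, so a ring of five atoms closes. The other member gives `COC(=O)C[C:4]1=[C:3](C)[C@@:1](C)(C(C)=O)[N:9]=[N:6]1`. The group we changed stands directly on C4, an atom that gains a bond, and C3 keeps its methyl group in both members.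

What would one expect from these structures alone? The forecaster reasoned that the acetyl group on C1 would leave the dipole electron-poor. It expected the electron density of the alkyne to govern the barrier. The isopropyl group should feed electron density into the triple bond as a pure alkyl donor. The forecaster expected its branching to cost little because C4 would bond to N6 at the slender end of the dipole. The ester in the other member should drain some electron density from the triple bond. The forecaster concluded that the isopropyl member would have the lower barrier by a real margin.

Unless the sentence names something else, read every energy as electronic energy at ωB97M-V/def2-TZVP on geometries from B3LYP-D3(BJ)/def2-SVP in the gas phase and every barrier as measured from the separated molecules. The blind forecast that the isopropyl member would have the lower barrier does not hold: the barrier in electronic energy above the separated molecules at ωB97M-V/def2-TZVP//B3LYP-D3(BJ)/def2-SVP in the gas phase for the isopropyl member, 17.8 kcal/mol, is higher than that for the (methoxycarbonyl)methyl member, 15.6 kcal/mol. On the size of the gap, the blind forecast of 1.2 kcal/mol for the gap by which the isopropyl member would lie below the other, both barriers taken in electronic energy above the separated molecules at ωB97M-V/def2-TZVP//B3LYP-D3(BJ)/def2-SVP in the gas phase, came out 3.4 kcal/mol too large. In the calculation, the barrier in electronic energy above the separated molecules at ωB97M-V/def2-TZVP//B3LYP-D3(BJ)/def2-SVP in the gas phase of the isopropyl member lies 2.2 kcal/mol above that of the (methoxycarbonyl)methyl member.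

Now we look at each transition state in turn. In each member the reacting atoms form a ring of five atoms, and the carbonyl group on C1 is s-trans. The group we changed stands on C4. The bond to ask about next is N6-C4, and then C1-C3. Bond orders are Wiberg bond orders in the IAO basis, at B3LYP-D3(BJ)/def2-SVP. For the isopropyl member, at the transition state of the isopropyl member, N6-C4 and C1-C3 are about equally far along. Setting the two members side by side at this point of the path, the two members are about the same in the C1-C3 distance, the N6-C4 distance, the mean share of their change in bond order that the two forming bonds have made and the synchronicity, all at the transition state.

Where does each saddle point sit on the path? The transition state is early in both members. Then we go on to the products, and here the reaction energy in electronic energy between the separate, relaxed molecules of the two sides at ωB97M-V/def2-TZVP//B3LYP-D3(BJ)/def2-SVP in the gas phase for the isopropyl member, -50.9 kcal/mol, is higher than that for the (methoxycarbonyl)methyl member, -53.2 kcal/mol. And for the barriers once more, the barrier in electronic energy above the separated molecules at B3LYP-D3(BJ)/def2-SVP in the gas phase for the isopropyl member, 13.9 kcal/mol, is higher than that for the (methoxycarbonyl)methyl member, 11.0 kcal/mol.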